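As drawn, the reactant `COc1ccccc1[C:1]#[C:4][CH2:2][O:3][CH:7]=[CH2:6]` carries an aryl ring with a methoxy group in the ortho position on the alkyne carbon C1. C1 is triply bonded to C4, and C4 is joined to the methylene carbon C2. C2 hangs on the ether oxygen O3, and O3 bears a vinyl group made of C7 and the terminal methylene C6. The product `COc1ccccc1[C:1]([CH2:6][CH:7]=[O:3])=[C:4]=[CH2:2]` is an allene that has an aldehyde in its side chain.

Which bonds must change to get from one drawing to the other? C6-C1 forms and O3-C2 breaks. C7-O3 rises to a double bond and C2-C4 rises to a double bond. C6-C7 drops to a single bond, and C4-C1 goes from triple to double in the drawing. At the transition state the reacting atoms form a ring of six atoms.

What would one expect from the structures alone? The forecaster reasoned that a sigmatropic shift of this kind should pass through no intermediate, so the path should run in one stage. The forecaster argued that the aryl group on C1 could stabilise developing radical or cationic character there, and that the ether oxygen could support positive character at C7 as the carbon-oxygen bond lengthens. The forecaster therefore expected O3-C2 to change before C6-C1 along the path. The forecaster thought that the new carbonyl bond and the arene-conjugated allene should make the reaction strongly exothermic, so it expected an early transition state. For the barrier, the forecaster expected a value typical of thermal rearrangements of this class, which the aryl conjugation should lower a little.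

Two conventions are needed to follow the path. For the energies, the level is B3LYP-D3(BJ)/def2-SVP in the gas phase and the energies are given in electronic energy, unless something else is named; a barrier is counted from the minimum at the reactant end of the path. For the bonds, the bond orders are of Wiberg's kind, in the IAO basis.

Where do the two ends of the six-atom ring stand near the start of the stretch? There the thing to look at is the gap between the vinyl terminus and the alkyne carbon, beside the ether bond: 3% into the stretch of the path in which the bonds change, the electronic energy at B3LYP-D3(BJ)/def2-SVP in the gas phase stands at 15.4 kcal/mol above the minimum at the reactant end of the path; C6-C1 is 2.61 Å long (bond order 0.04), O3-C2 is 1.48 Å long (0.87).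

How high is the top of the path? The climb comes out as a barrier of 27.6 kcal/mol in electronic energy above the minimum at the reactant end of the path at B3LYP-D3(BJ)/def2-SVP in the gas phase. On the same geometries, a second level gives a barrier of 32.4 kcal/mol in electronic energy above the minimum at the reactant end of the path at ωB97M-V/def2-TZVP//B3LYP-D3(BJ)/def2-SVP in the gas phase. On this height, the blind forecast of 29.0 kcal/mol for the barrier in electronic energy above the minimum at the reactant end of the path at B3LYP-D3(BJ)/def2-SVP in the gas phase was 1.4 kcal/mol too high, which counts as a hit.

Where on the path does that top lie? In the computed path, the transition state comes at 38% of the stretch of the path in which the bonds change. The blind forecast that the transition state would be early does not hold: judged by how far the bond changes have come, the transition state is central.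

What do the same two contacts look like just past the top? The pair to watch is again the carbon-carbon contact and the carbon-oxygen bond: 48% into the stretch of the path in which the bonds change, the electronic energy at B3LYP-D3(BJ)/def2-SVP in the gas phase stands at 26.1 kcal/mol above the minimum at the reactant end of the path; C6-C1 is 2.16 Å long (bond order 0.42), O3-C2 is 2.00 Å long (0.32).

Does the path show a pause between bond changes? The blind forecast that the path would run in one stage holds: along the path the bonds change in one stage.

Now the sequence of the two bonds. In the calculation, O3-C2 reaches half of its change at 37% of the stretch of the path in which the bonds change, and C6-C1 reaches half of its change at 53% of that stretch. As to the order, the blind forecast that O3-C2 would change before C6-C1 along the path has the numbers leaning in its favour: they put O3-C2 ahead, though not by enough on every measure for a firm call.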